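Which bonds have to be made and which broken in `FC(F)(F)c1ccc([C:2]#[N+:8][N-:7][C:9](c2ccccc2)=[O:5])cc1>>FC(F)(F)c1ccc(-[c:2]2[o:5][c:9](-c3ccccc3)[n:7][n:8]2)cc1`? C2-O5 forms, and the drawing marks no bond as broken. The other changes lie in how the bonds are drawn: C2-N8 is triple on the left, C9-O5 is double and N7-C9 is single, and all three end up inside the ring on the right. The reactant carries a formal plus charge on N8 and a formal minus charge on N7; the product carries neither. The drawn product holds a five-membered ring, with a phenyl group on one ring carbon and, on the other, a phenyl ring bearing a trifluoromethyl group.

The step drawn here, read from left to right, is a ring closure of an N-acyl nitrile imine to a 1,3,4-oxadiazole.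

What has to be known before any number can be trusted? First, where the structures come from. The saddle point and the minima on both sides were optimised at B3LYP-D3(BJ)/def2-SVP in gas phase, and every other level here is a single point on those geometries. That leaves three open questions. How high is the barrier at the level of the optimisation? What does each single point give for it? And what separates each of those figures from the first?

Unless something else is named, an energy here is an electronic energy at B3LYP-D3(BJ)/def2-SVP in the gas phase, and a barrier is counted from the reactant at its lowest located minimum. The closure faces a 6.3 kcal/mol barrier in electronic energy above the reactant at its lowest located minimum at B3LYP-D3(BJ)/def2-SVP in the gas phase. What becomes of that figure with a new basis set? A single point brings a 6.2 kcal/mol barrier in electronic energy above the reactant at its lowest located minimum at B3LYP-D3(BJ)/def2-TZVP//B3LYP-D3(BJ)/def2-SVP in the gas phase. Now change the method as well. Next comes an 8.1 kcal/mol barrier in electronic energy above the reactant at its lowest located minimum at M06-2X/def2-TZVP//B3LYP-D3(BJ)/def2-SVP in the gas phase. The third single point yields a 4.9 kcal/mol barrier in electronic energy above the reactant at its lowest located minimum at ωB97M-V/def2-TZVP//B3LYP-D3(BJ)/def2-SVP in the gas phase. The last of the four brings a 6.9 kcal/mol barrier in electronic energy above the reactant at its lowest located minimum at ωB97X-D/def2-SVP//B3LYP-D3(BJ)/def2-SVP in the gas phase.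

A barrier says nothing about the two ends of the path, so what lies between them? For the step as a whole, the calculation has a -32.9 kcal/mol reaction energy in electronic energy between the separate, relaxed molecules of the two sides at B3LYP-D3(BJ)/def2-SVP in the gas phase. The first single point brings a -32.1 kcal/mol reaction energy in electronic energy between the separate, relaxed molecules of the two sides at B3LYP-D3(BJ)/def2-TZVP//B3LYP-D3(BJ)/def2-SVP in the gas phase. The second yields a -38.6 kcal/mol reaction energy in electronic energy between the separate, relaxed molecules of the two sides at M06-2X/def2-TZVP//B3LYP-D3(BJ)/def2-SVP in the gas phase. The third has a -41.9 kcal/mol reaction energy in electronic energy between the separate, relaxed molecules of the two sides at ωB97M-V/def2-TZVP//B3LYP-D3(BJ)/def2-SVP in the gas phase. The fourth brings a -38.7 kcal/mol reaction energy in electronic energy between the separate, relaxed molecules of the two sides at ωB97X-D/def2-SVP//B3LYP-D3(BJ)/def2-SVP in the gas phase.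

Back to the barrier, and to the third question, with the levels in the order used above. Does the basis set alone make a difference? In electronic energy in the gas phase, the change from B3LYP-D3(BJ)/def2-SVP to B3LYP-D3(BJ)/def2-TZVP//B3LYP-D3(BJ)/def2-SVP moves the barrier, counted from the reactant at its lowest located minimum, by 0.1 kcal/mol, which counts as about the same. And with a new method and that basis set? In electronic energy in the gas phase, the change from B3LYP-D3(BJ)/def2-SVP to M06-2X/def2-TZVP//B3LYP-D3(BJ)/def2-SVP raises the barrier, counted from the reactant at its lowest located minimum, by 1.9 kcal/mol. For the third single point, in electronic energy in the gas phase, the change from B3LYP-D3(BJ)/def2-SVP to ωB97M-V/def2-TZVP//B3LYP-D3(BJ)/def2-SVP lowers the barrier, counted from the reactant at its lowest located minimum, by 1.4 kcal/mol. The last single point keeps the basis set of the optimisation and changes the method. For this one, in electronic energy in the gas phase, the change from B3LYP-D3(BJ)/def2-SVP to ωB97X-D/def2-SVP//B3LYP-D3(BJ)/def2-SVP moves the barrier, counted from the reactant at its lowest located minimum, by 0.6 kcal/mol, which counts as about the same.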